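In the reactant `C[Si](C)(C)O[C@H:4]1[C:9](C)=[CH:6][C:2]1=O`, a four-membered ring holds C2, C4, C9 and C6. C2 is the carbonyl carbon, double-bonded to oxygen. C4, its neighbour in the ring, is the one saturated ring carbon: it bears a single hydrogen and the trimethylsilyloxy group, and it is a stereocentre as drawn. C9 carries the methyl group and is double-bonded to C6, which bears one hydrogen and is joined to C2. The ring bond C2-C4 therefore links the carbonyl carbon to the carbon that holds the silicon-bound oxygen.

The step as drawn is `C[Si](C)(C)O[C@H:4]1[C:9](C)=[CH:6][C:2]1=O>>C[Si](C)(C)O/[CH:4]=[C:9](\C)[CH:6]=[C:2]=O`. As drawn, from left to right, this step is an electrocyclic ring opening of a cyclobutenone to a vinylketene. C2-C4 breaks, and the ring opens to a chain. C9-C4 rises to a double bond, and C6-C9 drops to a single bond. C2-C6 rises to a double bond, so C2 stands doubly bonded to both C6 and oxygen. The methyl group stays on C9, and the trimethylsilyloxy group stays on C4. As drawn, one bond breaks and none forms.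

The saddle point of this step and the minima on both sides were optimised at B3LYP-D3(BJ)/def2-SVP in the gas phase, and every other level here is a single point on those geometries. How high is the barrier at the level of the geometry? What does each single-point level do to that barrier? On which side of zero does the reaction energy lie at each level?

Unless something else is named, an energy here is an electronic energy at B3LYP-D3(BJ)/def2-SVP in the gas phase, and a barrier is counted from the reactant at its lowest located minimum. Two functionals occur among the single points, and the second of them comes with two basis sets. Consider the shifts before the barriers themselves. With B3LYP-D3(BJ)/def2-SVP as the reference, M06-2X/6-31G(d)//B3LYP-D3(BJ)/def2-SVP gives a barrier, counted from the reactant at its lowest located minimum, that is 3.6 kcal/mol higher, in electronic energy in the gas phase. The next level keeps the basis set of the geometry and takes another functional, and there with B3LYP-D3(BJ)/def2-SVP as the reference, ωB97X-D/def2-SVP//B3LYP-D3(BJ)/def2-SVP gives a barrier, counted from the reactant at its lowest located minimum, that is 4.3 kcal/mol higher, in electronic energy in the gas phase. The third level holds to that functional and takes a different basis set, and here with B3LYP-D3(BJ)/def2-SVP as the reference, ωB97X-D/6-311+G(d,p)//B3LYP-D3(BJ)/def2-SVP gives a barrier, counted from the reactant at its lowest located minimum, that is 3.5 kcal/mol higher, in electronic energy in the gas phase.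

Now the barriers themselves, in the same order. For the opening of the ring, the calculation finds a 21.9 kcal/mol barrier at B3LYP-D3(BJ)/def2-SVP in the gas phase, in electronic energy, above the reactant at its lowest located minimum. The first single point assigns the same saddle point a 25.5 kcal/mol barrier at M06-2X/6-31G(d)//B3LYP-D3(BJ)/def2-SVP in the gas phase, in electronic energy, above the reactant at its lowest located minimum. Next comes a 26.2 kcal/mol barrier at ωB97X-D/def2-SVP//B3LYP-D3(BJ)/def2-SVP in the gas phase, in electronic energy, above the reactant at its lowest located minimum. The third single point yields a 25.4 kcal/mol barrier at ωB97X-D/6-311+G(d,p)//B3LYP-D3(BJ)/def2-SVP in the gas phase, in electronic energy, above the reactant at its lowest located minimum.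

The open chain at the far end of the step remains, with its two carbon-carbon double bonds as drawn. Between the two minima, the optimisation level itself puts a reaction energy of -1.8 kcal/mol at B3LYP-D3(BJ)/def2-SVP in the gas phase, in electronic energy, between the reactant and the product, each at its lowest located minimum. The first single point assigns a reaction energy of 1.1 kcal/mol at M06-2X/6-31G(d)//B3LYP-D3(BJ)/def2-SVP in the gas phase, in electronic energy, between the reactant and the product, each at its lowest located minimum. Next comes a reaction energy of 2.6 kcal/mol at ωB97X-D/def2-SVP//B3LYP-D3(BJ)/def2-SVP in the gas phase, in electronic energy, between the reactant and the product, each at its lowest located minimum. The third single point yields a reaction energy of 1.5 kcal/mol at ωB97X-D/6-311+G(d,p)//B3LYP-D3(BJ)/def2-SVP in the gas phase, in electronic energy, between the reactant and the product, each at its lowest located minimum.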